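`C[C:8](C)([CH:9]=O)/[C:1](N)=[CH:5]/N`

C8 is bonded to four carbons: two methyl groups, the formyl carbon C9 and the alkene carbon C1. C1 bears an amino group and is joined by a double bond to C5, which bears a second amino group and one hydrogen. C9 carries the carbonyl oxygen and one hydrogen. The reaction as drawn is `C[C:8](C)([CH:9]=O)/[C:1](N)=[CH:5]/N>>C[C:8](C)=[C:1](N)[C@@H:5](N)[CH:9]=O`. C9-C5 forms and C8-C9 breaks, so the formyl group moves from C8 across C1 to C5. In the drawn structures C8-C1 rises to a double bond and C1-C5 drops to a single bond. The drawn product thus has two methyl groups on C8, an amino group on C1, and an amino group, a formyl group and one hydrogen on C5. Bond orders are Wiberg bond orders in the IAO basis and charges are IAO charges.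

The forecaster reasoned that the amino groups on C5 and C1 would make C5 strongly nucleophilic and that the aldehyde carbon C9 would be a strong electrophile. The natural first motion should then be an attack of C5 on C9 that would close a ring of four atoms through C8, C1, C5 and C9. That attack was expected to build negative charge on the carbonyl oxygen and, mistakenly, to share positive charge over the two amino groups: the attack makes C5 saturated, so only the amino group on C1 can share that charge by conjugation. The forecaster argued that C8-C9 would give way only once the new bond was well formed. The forecaster expected one transition state with C9-C5 advanced and C8-C9 lagging. It reasoned that the path would run in two stages, addition and then ring-opening. The forecaster judged that the transition state should sit near the middle of the reorganization because the addition would be the demanding part. The forecaster concluded that the amino groups would keep the barrier below that of an unassisted shift of the formyl group, while the loss of the aldehyde pi bond would still exact a cost.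

The path can now be followed from the reactant end. Unless something else is named, an energy here is an electronic energy at B3LYP-D3(BJ)/def2-SVP in the gas phase, and a barrier is counted from the minimum at the reactant end of the path. Where on the path does the transition state lie? The transition state comes at 46% of the stretch of the path in which the bonds change. The atom to look at there is C9, which stands between C8 and C5. For its two bonds, 46% into the stretch of the path in which the bonds change, the electronic energy at B3LYP-D3(BJ)/def2-SVP in the gas phase stands at 35.2 kcal/mol above the minimum at the reactant end of the path; C9-C5 is 1.75 Å long (bond order 0.65), C8-C9 is 1.76 Å long (0.64). As to the place of this saddle point, the blind forecast that the transition state would be central holds: judged by how far the bond changes have come, the transition state is central.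

How high is the climb to this saddle point? The calculation gives a barrier of 35.2 kcal/mol in electronic energy above the minimum at the reactant end of the path at B3LYP-D3(BJ)/def2-SVP in the gas phase. Beside it stands a barrier of 34.7 kcal/mol in electronic energy above the minimum at the reactant end of the path at ωB97M-V/def2-TZVP//B3LYP-D3(BJ)/def2-SVP in the gas phase. The blind forecast of 26.0 kcal/mol for the barrier in electronic energy above the minimum at the reactant end of the path at B3LYP-D3(BJ)/def2-SVP in the gas phase came out 9.2 kcal/mol too low.

Do the two bonds at C9 change together or one after the other? C9-C5 is half changed at 40% of the stretch of the path in which the bonds change, and C8-C9 is half changed at 51% of that stretch. At the transition state, C8-C9 is less advanced than C9-C5. Concerning the sequence, the blind forecast that C9-C5 would change before C8-C9 along the path has the numbers leaning its way: they put C9-C5 ahead, though not by enough on every measure for a firm call. The forecast that the path would run in two stages does not hold: the path runs in one stage.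

The next thing to look at is the same pair of bonds near the close of the stretch, on the far side of the saddle point. 99% into the stretch of the path in which the bonds change, the electronic energy at B3LYP-D3(BJ)/def2-SVP in the gas phase stands at 11.4 kcal/mol above the minimum at the reactant end of the path; C9-C5 is 1.55 Å long (bond order 0.92), C8-C9 is 2.64 Å long (0.08). At 99% of that stretch the path is not yet at its end: the energy there lies 12.6 kcal/mol above the minimum at the product end of the path. The whole step has a reaction energy in electronic energy between the minima at the two ends of the path at B3LYP-D3(BJ)/def2-SVP in the gas phase that comes to -1.2 kcal/mol.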